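I am looking at `COC(=O)c1ccc([C:2]#[N+:6][CH-:1][C:9](C#N)=[CH2:3])cc1>>COC(=O)c1ccc([C:2]2=[N:6][CH:1]=[C:9](C#N)[CH2:3]2)cc1`: which bonds have to be made and which broken to get from the left side to the right?

One bond has to be made, C2-C3, and the drawing marks none as broken. The step drawn here, read from left to right, is a 1,5-electrocyclisation of a C-vinyl nitrile ylide.

The molecule on the left is an open chain with a pair of formal charges. Its nitrile ylide unit runs from C2 through N6 to C1: C2 is triple-bonded to N6, N6 bears the formal positive charge, and C1 bears the formal negative charge. C1 carries one hydrogen and is joined to C9. C9 holds a cyano group and is double-bonded to C3, a terminal methylene carbon. C2 carries a benzene ring, and that ring has a methyl ester group in the para position.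

The molecule on the right has no formal charges, and it is a five-membered ring of one nitrogen and four carbons. The new bond C2-C3 joins the carbon that bears the benzene ring to the methylene end of the chain. C2-N6, drawn triple in the ylide, is drawn double in the product. C9-C3 drops to a single bond. C1-C9 rises to a double bond. C3 is the one ring carbon with two hydrogens, and it stands between C2 and C9.

Reaction energies are differences between the reactant and the product, each at its lowest located minimum; the energies are electronic, in the gas phase; one set of geometries, optimised at B3LYP-D3(BJ)/def2-SVP, serves both levels. The reaction energy of this step is -45.2 kcal/mol at B3LYP-D3(BJ)/def2-SVP, -54.4 kcal/mol at ωB97M-V/def2-TZVP: a shift of -9.2 kcal/mol. For this class (145 counted steps), the median shift is -8.9 kcal/mol, with eight of ten between -9.8 kcal/mol and -7.4 kcal/mol; this step is among those counted and lies inside that span. On a further step of the class, the reaction energy at ωB97M-V/def2-TZVP is estimated as the one at B3LYP-D3(BJ)/def2-SVP less 8.9 kcal/mol; 1.5 kcal/mol is the margin, that span's farthest reach from its median; such a margin covers the move from one level to the other and says nothing of the error left at the second. For this step the rule yields -45.2 kcal/mol less 8.9 kcal/mol, that is -54.1 kcal/mol; the value computed at ωB97M-V/def2-TZVP is -54.4 kcal/mol; the difference, 0.3 kcal/mol, is inside the margin; without the median shift the two values lie 9.2 kcal/mol apart.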